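`C[C@@H:8]1[CH-:5][C:6](=[CH2:1])[N@@+:9]1(C)O`

One bond has to break in this step, N9-C8, and no new bond between previously unjoined atoms has to be made. The starting structure `C[C@@H:8]1[CH-:5][C:6](=[CH2:1])[N@@+:9]1(C)O` is a four-membered ring built from N9, C8, C5 and C6. N9 is a quaternary nitrogen with a formal positive charge; it carries a methyl group and a hydroxyl group. C5 is drawn as a carbanion, C8 bears a methyl group, and C6 holds the exocyclic methylene C1. Once N9-C8 breaks, the ring is open and the charges as drawn cancel: N9 gains a lone pair, and C5-C8 rises to a double bond. The product `C/[CH:8]=[CH:5]/[C:6](=[CH2:1])[N:9](C)O` is an open chain in which N9 remains attached to C6, and C6 stands between the methylene C1 and the new alkene. At the saddle point the reacting atoms form a ring of four atoms.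

What a review has to ask of such a case is narrow. How high is the barrier to this ring opening, and how does the number move when the same stationary points are evaluated at other levels? What the data allow is a comparison of four levels on one saddle point and its two neighbouring minima, and the discussion is confined to that. On conventions, energies are given in electronic energy at B3LYP-D3(BJ)/def2-SVP in the gas phase, unless something else is named, and a barrier is counted from the minimum at the reactant end of the path.

At the geometry's own level the calculation gives a barrier of 7.7 kcal/mol in electronic energy above the minimum at the reactant end of the path at B3LYP-D3(BJ)/def2-SVP in the gas phase. The accompanying energy change is a -49.1 kcal/mol reaction energy in electronic energy between the minima at the two ends of the path at B3LYP-D3(BJ)/def2-SVP in the gas phase.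

The level closest in name is the one in which only the dispersion term is left out. There the calculation gives a barrier of 7.1 kcal/mol in electronic energy above the minimum at the reactant end of the path at B3LYP/def2-SVP//B3LYP-D3(BJ)/def2-SVP in the gas phase, and at B3LYP-D3(BJ)/def2-SVP, in electronic energy, the D3(BJ) dispersion term moves the barrier, counted from the minimum at the reactant end of the path, by 0.6 kcal/mol, which counts as about the same. For the two ends of the path the calculation gives a -51.1 kcal/mol reaction energy in electronic energy between the minima at the two ends of the path at B3LYP/def2-SVP//B3LYP-D3(BJ)/def2-SVP in the gas phase.

The two remaining levels are single points on the same stationary points. For the first of them, going from B3LYP-D3(BJ)/def2-SVP to M06-2X/def2-TZVP//B3LYP-D3(BJ)/def2-SVP, in electronic energy in the gas phase, raises the barrier, counted from the minimum at the reactant end of the path, by 2.5 kcal/mol; the result is a barrier of 10.2 kcal/mol in electronic energy above the minimum at the reactant end of the path at M06-2X/def2-TZVP//B3LYP-D3(BJ)/def2-SVP in the gas phase. The calculation pairs it with a -48.6 kcal/mol reaction energy in electronic energy between the minima at the two ends of the path at M06-2X/def2-TZVP//B3LYP-D3(BJ)/def2-SVP in the gas phase.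

For the other, the calculation gives a barrier of 9.8 kcal/mol in electronic energy above the minimum at the reactant end of the path at ωB97M-V/def2-TZVP//B3LYP-D3(BJ)/def2-SVP in the gas phase, and the energy change is a -47.8 kcal/mol reaction energy in electronic energy between the minima at the two ends of the path at ωB97M-V/def2-TZVP//B3LYP-D3(BJ)/def2-SVP in the gas phase. Set against the geometry's own level, going from B3LYP-D3(BJ)/def2-SVP to ωB97M-V/def2-TZVP//B3LYP-D3(BJ)/def2-SVP, in electronic energy in the gas phase, raises the barrier, counted from the minimum at the reactant end of the path, by 2.1 kcal/mol.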